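`COC(=O)c1ccc([C@@H:5]2[CH:4]=[CH:8][CH2:3][O:9][S@@:7]2=O)cc1`

I start with the bonds: C5-S7 and C3-O9 have to break in `COC(=O)c1ccc([C@@H:5]2[CH:4]=[CH:8][CH2:3][O:9][S@@:7]2=O)cc1>>COC(=O)c1ccc(/[CH:5]=[CH:4]\[CH:8]=[CH2:3])cc1.O=[S:7]=[O:9]`. Nothing joins atoms that were unbonded. I read the ring as drawn. It holds six atoms: C5, C4, C8, C3, O9 and S7. C5 carries the benzene ring with the ester group, and S7 carries a further oxygen outside the ring. Now the bonds that stay. C5-C4 rises to a double bond. C8-C3 rises to a double bond. C4-C8 drops to a single bond. O9-S7 rises to a double bond. That leaves two molecules, `C=C/C=C\c1ccc(C(=O)OC)cc1` and `O=S=O`.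

The step drawn here, read from left to right, is a retro-hetero-Diels-Alder loss of sulfur dioxide from a sultine to a diene.

I work with the saddle point and the minima on both sides as optimised at B3LYP-D3(BJ)/def2-SVP. At that saddle point the reacting atoms form a ring of six atoms, and the shape is exo. Every other level is a single point on these same structures. What does each level give for the barrier? What does each give for the reaction energy? How far does each barrier stand from the one at the geometry's own level?

I need a convention for the energies: barriers are counted from the reactant at its lowest located minimum; unless something else is named they are given in electronic energy, in the gas phase, at B3LYP-D3(BJ)/def2-SVP. The geometry's own level gives a barrier in electronic energy above the reactant at its lowest located minimum at B3LYP-D3(BJ)/def2-SVP in the gas phase that comes to 22.4 kcal/mol. For the two sides I have a reaction energy of 14.4 kcal/mol in electronic energy between the separate, relaxed molecules of the two sides at B3LYP-D3(BJ)/def2-SVP in the gas phase.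

One level at a time, then. I take B3LYP/6-31G(d) now. Here I find a barrier in electronic energy above the reactant at its lowest located minimum at B3LYP/6-31G(d)//B3LYP-D3(BJ)/def2-SVP in the gas phase that comes to 23.5 kcal/mol. The two sides stand at a reaction energy of 4.2 kcal/mol in electronic energy between the separate, relaxed molecules of the two sides at B3LYP/6-31G(d)//B3LYP-D3(BJ)/def2-SVP in the gas phase. Going from B3LYP-D3(BJ)/def2-SVP to B3LYP/6-31G(d)//B3LYP-D3(BJ)/def2-SVP, in electronic energy in the gas phase, raises the barrier, counted from the reactant at its lowest located minimum, by 1.1 kcal/mol.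

Next is PBE0-D3(BJ)/def2-SVP. It yields a barrier in electronic energy above the reactant at its lowest located minimum at PBE0-D3(BJ)/def2-SVP//B3LYP-D3(BJ)/def2-SVP in the gas phase that comes to 29.3 kcal/mol. Its two sides show a reaction energy of 21.6 kcal/mol in electronic energy between the separate, relaxed molecules of the two sides at PBE0-D3(BJ)/def2-SVP//B3LYP-D3(BJ)/def2-SVP in the gas phase. Going from B3LYP-D3(BJ)/def2-SVP to PBE0-D3(BJ)/def2-SVP//B3LYP-D3(BJ)/def2-SVP, in electronic energy in the gas phase, raises the barrier, counted from the reactant at its lowest located minimum, by 6.9 kcal/mol.

Now a pair with one name and two basis sets. I open with M06-2X/6-31G(d). The calculation returns a barrier in electronic energy above the reactant at its lowest located minimum at M06-2X/6-31G(d)//B3LYP-D3(BJ)/def2-SVP in the gas phase that comes to 33.8 kcal/mol. Beside it stands a reaction energy of 19.1 kcal/mol in electronic energy between the separate, relaxed molecules of the two sides at M06-2X/6-31G(d)//B3LYP-D3(BJ)/def2-SVP in the gas phase. Going from B3LYP-D3(BJ)/def2-SVP to M06-2X/6-31G(d)//B3LYP-D3(BJ)/def2-SVP, in electronic energy in the gas phase, raises the barrier, counted from the reactant at its lowest located minimum, by 11.4 kcal/mol.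

The other basis set of the pair comes in M06-2X/6-311+G(d,p). I write down a barrier in electronic energy above the reactant at its lowest located minimum at M06-2X/6-311+G(d,p)//B3LYP-D3(BJ)/def2-SVP in the gas phase that comes to 32.7 kcal/mol. With it goes a reaction energy of 18.0 kcal/mol in electronic energy between the separate, relaxed molecules of the two sides at M06-2X/6-311+G(d,p)//B3LYP-D3(BJ)/def2-SVP in the gas phase. Going from B3LYP-D3(BJ)/def2-SVP to M06-2X/6-311+G(d,p)//B3LYP-D3(BJ)/def2-SVP, in electronic energy in the gas phase, raises the barrier, counted from the reactant at its lowest located minimum, by 10.3 kcal/mol.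

One level remains, ωB97X-D/def2-TZVP. For the saddle point I get a barrier in electronic energy above the reactant at its lowest located minimum at ωB97X-D/def2-TZVP//B3LYP-D3(BJ)/def2-SVP in the gas phase that comes to 30.0 kcal/mol. The two sides carry a reaction energy of 4.9 kcal/mol in electronic energy between the separate, relaxed molecules of the two sides at ωB97X-D/def2-TZVP//B3LYP-D3(BJ)/def2-SVP in the gas phase. Going from B3LYP-D3(BJ)/def2-SVP to ωB97X-D/def2-TZVP//B3LYP-D3(BJ)/def2-SVP, in electronic energy in the gas phase, raises the barrier, counted from the reactant at its lowest located minimum, by 7.6 kcal/mol.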